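In the nitrone `CC/[CH:5]=[N+:2](/C)[O-:8]`, C5 carries an ethyl group and one hydrogen, N2 carries a methyl group and the formal positive charge, and O8 bears the formal negative charge. In the alkene `C[C:4](C=O)=[CH2:7]`, C7 is a terminal methylene, while C4 bears a methyl group and a formyl group. The two meet in `CC/[CH:5]=[N+:2](/C)[O-:8].C[C:4](C=O)=[CH2:7]>>CC[C@@H:5]1[N:2](C)[O:8][C@@:4](C)(C=O)[CH2:7]1`. As drawn, from left to right, this step is a 1,3-dipolar cycloaddition of a nitrone to an alkene. The drawing demands two new bonds: C5-C7 forms and O8-C4 forms, and a ring closes. C5-N2 drops to a single bond, and C7-C4 drops to a single bond. The saddle point in question is the endo one, with the formyl group s-cis to the reacting C7-C4 double bond.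

The forecaster expected the aldehyde group to lower the orbital energy of the alkene. That should activate the alkene toward the nucleophilic end of the nitrone and keep the barrier down. The quaternary carbon forming at C4 should add some cost. The forecaster reasoned that two pi bonds would become two sigma bonds, so a release of energy was expected. The closing five-membered ring and the quaternary carbon should temper that release.

For the energies of this step, here the level is ωB97M-V/def2-TZVP//B3LYP-D3(BJ)/def2-SVP in the gas phase, energies are told in electronic energy and a barrier is measured from the separated molecules, save where something else is named. The calculation gives a barrier that comes to 10.8 kcal/mol in electronic energy above the separated molecules at ωB97M-V/def2-TZVP//B3LYP-D3(BJ)/def2-SVP in the gas phase. The blind forecast of 14.0 kcal/mol for the barrier in electronic energy above the separated molecules at ωB97M-V/def2-TZVP//B3LYP-D3(BJ)/def2-SVP in the gas phase came out 3.2 kcal/mol too high.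

The vibrations enter next. Zero-point energy leads to a barrier that comes to 12.0 kcal/mol in electronic energy with zero-point energy above the separated molecules at ωB97M-V/def2-TZVP//B3LYP-D3(BJ)/def2-SVP in the gas phase. Enthalpy comes with a barrier that comes to 11.5 kcal/mol in enthalpy above the separated molecules at ωB97M-V/def2-TZVP//B3LYP-D3(BJ)/def2-SVP in the gas phase. Harmonic free energy yields a barrier that comes to 24.6 kcal/mol in free energy (harmonic, 1 atm) above the separated molecules at ωB97M-V/def2-TZVP//B3LYP-D3(BJ)/def2-SVP in the gas phase. The molar standard state yields a barrier that comes to 22.7 kcal/mol in free energy (harmonic, 1 M) above the separated molecules at ωB97M-V/def2-TZVP//B3LYP-D3(BJ)/def2-SVP in the gas phase. The treatment of low modes after Grimme gives each vibration an entropy between that of a harmonic oscillator and that of a free rotor, closer to the rotor the softer the vibration, while zero-point energy and enthalpy stay harmonic. This treatment brings a barrier that comes to 25.4 kcal/mol in free energy (low modes after Grimme, 1 atm) above the separated molecules at ωB97M-V/def2-TZVP//B3LYP-D3(BJ)/def2-SVP in the gas phase. Its molar counterpart is a barrier that comes to 23.5 kcal/mol in free energy (low modes after Grimme, 1 M) above the separated molecules at ωB97M-V/def2-TZVP//B3LYP-D3(BJ)/def2-SVP in the gas phase.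

Up to this point every barrier starts from the separated molecules. The two partners also form a complex, and this second zero gives a barrier that comes to 16.7 kcal/mol in electronic energy above the complex of the two partners at ωB97M-V/def2-TZVP//B3LYP-D3(BJ)/def2-SVP in the gas phase. In free energy the same zero gives a barrier that comes to 18.0 kcal/mol in free energy (low modes after Grimme, 1 M) above the complex of the two partners at ωB97M-V/def2-TZVP//B3LYP-D3(BJ)/def2-SVP in the gas phase.

How far apart do the two zeros lie? Counted from the complex of the two partners the barrier in electronic energy at B3LYP-D3(BJ)/def2-SVP in the gas phase is 8.6 kcal/mol higher than counted from the separated molecules. One caution: in a basis of this size each partner borrows the other's basis functions once the two are close, which lowers the complex and the transition state by a few kcal/mol against the separated molecules (basis-set superposition).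

The step ends in the ring `CC[C@H]1C[C@](C)(C=O)ON1C`. The step shows a reaction energy that comes to -24.6 kcal/mol in electronic energy between the minima at the two ends of the path at ωB97M-V/def2-TZVP//B3LYP-D3(BJ)/def2-SVP in the gas phase. The path also has a reaction energy that comes to -17.5 kcal/mol in electronic energy between the minima at the two ends of the path at B3LYP-D3(BJ)/def2-SVP in the gas phase. The reaction has a reaction energy that comes to -30.6 kcal/mol in electronic energy between the separate, relaxed molecules of the two sides at ωB97M-V/def2-TZVP//B3LYP-D3(BJ)/def2-SVP in the gas phase. The blind forecast of -24.0 kcal/mol for the reaction energy in electronic energy between the separate, relaxed molecules of the two sides at ωB97M-V/def2-TZVP//B3LYP-D3(BJ)/def2-SVP in the gas phase came out 6.6 kcal/mol too high.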